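In `[H]/[N:9]=[CH:5]/C=C`, C5 carries a vinyl group and one hydrogen and is double-bonded to N9, which bears a hydrogen of its own. In `C=[N:8][C:2](=C)C`, N8 is double-bonded to a methylene carbon and single-bonded to C2, and C2 carries a methyl group and a methylene end. Neither molecule has a formal charge. The reaction as drawn is `[H]/[N:9]=[CH:5]/C=C.C=[N:8][C:2](=C)C>>C=C[CH:5]([N:8]=C)[NH:9][C:2](=C)C`.

Reading across the arrow, two bonds form, N8-C5 and C2-N9; C2-N8 breaks, and C5-N9 drops to a single bond. On the product side C5 bears the vinyl group, its hydrogen and both nitrogens, and N9 links C5 to C2. N8 keeps its double bond to the methylene carbon, and C2 keeps its methyl group and its methylene end. N9 keeps its hydrogen, so no hydrogen changes place in this step. At the saddle point the reacting atoms C5, N9, C2 and N8 form a ring of four atoms.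

That saddle point and the minima on both sides were optimised at B3LYP-D3(BJ)/def2-SVP, which is the geometry's own level. Every other level in this discussion is a single point on those geometries. The structures settle which bonds change, but they carry no energy. How high is the barrier of this step at the geometry's own level, and how far does that number differ at each of the other levels?

Unless something else is named, an energy here is an electronic energy at B3LYP-D3(BJ)/def2-SVP in the gas phase, and a barrier is counted from the separated molecules.

The shifts come ahead of the barriers themselves. The first single point keeps the basis set of the geometry's own level. Going from B3LYP-D3(BJ)/def2-SVP to B3LYP/def2-SVP//B3LYP-D3(BJ)/def2-SVP, in electronic energy in the gas phase, raises the barrier, counted from the separated molecules, by 6.4 kcal/mol. Two further levels each carry a different functional and a different basis set from the geometry's own level. For the first of these two, going from B3LYP-D3(BJ)/def2-SVP to M06-2X/def2-TZVP//B3LYP-D3(BJ)/def2-SVP, in electronic energy in the gas phase, raises the barrier, counted from the separated molecules, by 1.4 kcal/mol. For the second, going from B3LYP-D3(BJ)/def2-SVP to ωB97M-V/def2-TZVP//B3LYP-D3(BJ)/def2-SVP, in electronic energy in the gas phase, raises the barrier, counted from the separated molecules, by 1.4 kcal/mol.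

These shifts are stated for this one saddle point alone. How high, then, does the barrier stand at each level, with the geometry's own level named first? On the geometries optimised at B3LYP-D3(BJ)/def2-SVP, the saddle point's and those of the minima on both sides, the barrier in electronic energy above the separated molecules in the gas phase comes to 54.7 kcal/mol at B3LYP-D3(BJ)/def2-SVP, 61.2 kcal/mol at B3LYP/def2-SVP, 56.2 kcal/mol at M06-2X/def2-TZVP and 56.2 kcal/mol at ωB97M-V/def2-TZVP.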